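Question: what does putting a trifluoromethoxy group in the place of a trifluoromethyl group do to the loss of carbon dioxide from a benzisoxazole carboxylate anion?

Both reactions start from the same core: a five-membered ring fused to a benzene ring, with a carboxylate on the five-membered ring and one negative charge overall. With the trifluoromethoxy member as the example, the step is drawn as `FC(F)(F)Oc1cc[c:4]2c(c1)[c:9]([C:8](=[O:3])[O-:1])[n:7][o:10]2>>[O:3]=[C:8]=[O:1].FC(F)(F)Oc1cc[c:4]([O-:10])c([C:9]#[N:7])c1`. The carboxylate carbon C8 is bonded to C9, N7 is bonded to O10, and O10 is bonded to C4. In both members, C8-C9 breaks and N7-O10 breaks in the same step. C8 leaves with O1 and O3 as carbon dioxide, C9 and N7 remain as a cyano group, and O10 remains on C4 carrying the negative charge.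

Only the group differs. The trifluoromethyl member, `[O:3]=[C:8]([O-:1])[c:9]1[n:7][o:10][c:4]2ccc(C(F)(F)F)cc12`, has the carbon of the group directly on the benzene ring, and the trifluoromethoxy member, `[O:3]=[C:8]([O-:1])[c:9]1[n:7][o:10][c:4]2ccc(OC(F)(F)F)cc12`, has the group joined through an oxygen atom. In both, the group stands on the benzene carbon para to C4. That carbon is no reacting atom, and it is bonded to no labelled atom.

What happens to the barrier across the pair? What does each transition state look like, and where does each reaction end?

The barrier comes first. What follows is electronic energy at ωB97M-V/def2-TZVP on geometries from B3LYP-D3(BJ)/ma-def2-SVP (with p functions on hydrogen) in a conductor-like polarizable continuum model of acetonitrile wherever nothing else is named, with each barrier counted from the minimum at the reactant end of the path; the geometries were optimised in that medium too. In the calculation, going from the trifluoromethyl member to the trifluoromethoxy member raises the barrier in electronic energy above the minimum at the reactant end of the path at ωB97M-V/def2-TZVP//B3LYP-D3(BJ)/ma-def2-SVP (with p functions on hydrogen) in a conductor-like polarizable continuum model of acetonitrile by 1.4 kcal/mol, from 26.6 kcal/mol to 28.0 kcal/mol.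

Now the transition states. By bond order is meant the Wiberg bond order in the IAO basis, by charge the IAO charge, at B3LYP-D3(BJ)/ma-def2-SVP (with p functions on hydrogen). C4 holds O10. The bond to ask about next is N7-O10, and then C8-C9. How far has each come in each member? At the transition state of the trifluoromethoxy member, C8-C9 is less advanced than N7-O10. In the other member, the computed structure gives the parallel statement: at the transition state of the trifluoromethyl member, C8-C9 is less advanced than N7-O10. Where does each saddle point lie along its path? The transition state is central in both members. Bond by bond and atom by atom, the two members are about the same in the share of its change in bond order that C8-C9 has made, the share of its change in bond order that N7-O10 has made, the charge on C8, the charge on C9, the charge on N7 and the charge on O10, all at the transition state.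

Carbon dioxide and the anion with the cyano group stand at the end of each path, and there the reaction energy in electronic energy between the minima at the two ends of the path at ωB97M-V/def2-TZVP//B3LYP-D3(BJ)/ma-def2-SVP (with p functions on hydrogen) in a conductor-like polarizable continuum model of acetonitrile for the trifluoromethyl member, -27.7 kcal/mol, is lower than that for the trifluoromethoxy member, -25.5 kcal/mol.

Two further barriers close the comparison. The trifluoromethyl member also has a barrier for the trifluoromethyl member of 18.7 kcal/mol in electronic energy above the minimum at the reactant end of the path at B3LYP-D3(BJ)/ma-def2-SVP (with p functions on hydrogen) in a conductor-like polarizable continuum model of acetonitrile. The trifluoromethoxy member also has a barrier for the trifluoromethoxy member of 20.1 kcal/mol in electronic energy above the minimum at the reactant end of the path at B3LYP-D3(BJ)/ma-def2-SVP (with p functions on hydrogen) in a conductor-like polarizable continuum model of acetonitrile.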